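Groups at the reacting atoms, straight off the drawing of this reaction: `COC(OC)/[C:8](C)=[S+:5]/[O-:2].C[C:4]#[C:7]Br>>COC(OC)[C@:8]1(C)[S:5][O:2][C:7](Br)=[C:4]1C`. The step drawn here, read from left to right, is a 1,3-dipolar cycloaddition of a sulfine (a thiocarbonyl oxide) to an alkyne.

The sulfine `COC(OC)/[C:8](C)=[S+:5]/[O-:2]` has three atoms in play, the chain C8, S5, O2. C8 carries a methyl group and a dimethoxymethyl group, a carbon with one hydrogen and two methoxy groups on it. There is no hydrogen on C8 itself. C8 is double-bonded to S5, S5 has the formal positive charge, and O2, single-bonded to S5, has the formal negative charge. S5 and O2 carry no other groups. The alkyne `C[C:4]#[C:7]Br` has two atoms in play, C4 and C7, joined by the triple bond. C4 carries a methyl group and C7 carries a bromine, so neither alkyne carbon has a hydrogen.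

Two bonds form: C8-C4 and O2-C7. So the carbon end of the sulfine pairs with the methyl-bearing alkyne carbon, and the oxygen end pairs with the bromine-bearing one. C8-S5 drops to a single bond and C4-C7 drops to a double bond. S5-O2 is drawn as a single bond on both sides of the arrow. At the saddle point the reacting atoms form a ring of five atoms.

The product `COC(OC)[C@:8]1(C)[S:5][O:2][C:7](Br)=[C:4]1C` has a new five-membered ring of sulfur, oxygen and three carbons, with no formal charges left on S5 and O2. C8 is now a stereocentre bearing its methyl and dimethoxymethyl groups, and the ring double bond carries the methyl on C4 and the bromine on C7.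

Geometries from B3LYP-D3(BJ)/def2-SVP; on them electronic energies in the gas phase, barriers from the separated molecules. This step's barrier is 16.3 kcal/mol at B3LYP-D3(BJ)/def2-SVP and 24.0 kcal/mol at B3LYP-D3(BJ)/def2-TZVP: it moves by +7.7 kcal/mol. For that change the class's median is +8.2 kcal/mol over 511 steps computed alike; eight of ten lie between +6.9 kcal/mol and +9.8 kcal/mol; this step lies inside that span. For a next step of this class computed alike: add the class's median to the barrier at B3LYP-D3(BJ)/def2-SVP and allow for 1.6 kcal/mol: so near the sum came to the barrier at B3LYP-D3(BJ)/def2-TZVP in eight of ten or more of these steps. Held against this step: the sum, 24.5 kcal/mol, lies 0.5 kcal/mol from the barrier at B3LYP-D3(BJ)/def2-TZVP, 24.0 kcal/mol: inside the allowance.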